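The groups at the reacting atoms can be read off the drawing `C[C:2]#[N+:4][C-:3](CC#N)[CH:1]=[CH2:9]>>C[C:2]1=[N:4][C:3](CC#N)=[CH:1][CH2:9]1`: C2 carries a methyl group, C3 carries a cyanomethyl group, and C1 links C3 to the methylene end C9. The step drawn here, read from left to right, is a 1,5-electrocyclisation of a C-vinyl nitrile ylide. In the reactant, C2 is triple-bonded to N4, which bears the formal positive charge, and N4 is singly bonded to C3, which bears the formal negative charge. The new single bond C2-C9 joins the nitrile carbon to the vinyl terminus. C2-N4 drops to a double bond, C1-C9 drops to a single bond, and C3-C1 rises to a double bond. The neutral product has a five-membered ring, in which C2 now bears the ring methylene C9 beside its methyl group.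

In this class one molecule passes through the saddle point; its barriers here are measured from the reactant at its lowest located minimum, at B3LYP-D3(BJ)/def2-SVP, gas phase, on that level's own geometries and harmonic frequencies. At absolute zero the vibrations still hold energy, the zero-point energy; its change up to the saddle point corrects the electronic barrier. This step's barrier is 13.1 kcal/mol in electronic energy and 12.5 kcal/mol with zero-point energy: a correction of -0.6 kcal/mol. Over 73 counted steps of the class: a median correction of -0.5 kcal/mol, -0.6 kcal/mol to -0.3 kcal/mol for four in five; this step's correction lies at the lower end of that range. With only the electronic barrier of a further step in hand: take off 0.5 kcal/mol, keep 0.2 kcal/mol as margin; at least four of five counted steps lay inside. On this step the rule predicts 12.6 kcal/mol, the calculation finds 12.5 kcal/mol, 0.1 kcal/mol away, inside the margin.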